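`C[C:2](=[O:8])[N:7](C1OCCO1)[SiH3:9]>>C/[C:2]([O:8][SiH3:9])=[N:7]\C1OCCO1`

`C[C:2](=[O:8])[N:7](c1cccc(F)c1)[SiH3:9]>>C/[C:2]([O:8][SiH3:9])=[N:7]\c1cccc(F)c1`

One class holds both reactions shown: taken from left to right as drawn, either one is a 1,3-shift of a silyl group from nitrogen to oxygen.

The 1,3-dioxolan-2-yl member and the 3-fluorophenyl member share the four atoms whose bonds change: C2, N7, O8 and Si9. On the left-hand side of each reaction stands a single molecule in which C2 bears a methyl group, a double bond to O8 and a single bond to N7. N7 carries the silyl group, with Si9 as its silicon atom, and also the group that differs between the members. The right-hand side is again a single molecule, an isomer of the left-hand one, with the silyl group on O8. The new bond is Si9-O8, and Si9-N7 is lost. N7-C2 rises to a double bond, and C2-O8 drops to a single bond. The one group changed is the substituent on N7, which sits on that atom on both sides. In the 1,3-dioxolan-2-yl member it is a five-membered ring with two oxygen atoms, bound through the ring carbon between them. In the 3-fluorophenyl member it is a six-membered carbon ring, bound through one ring carbon, and the fluorine stands two ring bonds from that carbon.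

What is compared throughout is the electronic reaction energy at B3LYP-D3(BJ)/def2-SVP; a difference of 1.0 kcal/mol or less is too close to call; above that, the lower reaction energy is the more negative or less positive one; structures are not part of the comparison: reactants and products are the gas-phase ones in both media; both reaction energies are defined alike: the difference between the reactant and the product, each at its lowest located minimum, with the left-hand side subtracted. In the gas phase the 1,3-dioxolan-2-yl member shows a reaction energy of 5.6 kcal/mol, the 3-fluorophenyl member one of 2.4 kcal/mol, so that the 3-fluorophenyl member lies 3.2 kcal/mol lower. The reaction energies in a conductor-like polarizable continuum model of toluene are 6.3 kcal/mol (the 1,3-dioxolan-2-yl member) and 3.5 kcal/mol (the 3-fluorophenyl member): the 3-fluorophenyl member is lower in reaction energy by 2.8 kcal/mol. The difference, the 3-fluorophenyl member's reaction energy less the 1,3-dioxolan-2-yl member's, is what a formal exchange would cost or give: the 3-fluorophenyl member's reaction forwards together with the 1,3-dioxolan-2-yl member's backwards. On going from the gas phase to the conductor-like model of toluene the reaction energy of the 1,3-dioxolan-2-yl member shifts by +0.7 kcal/mol, the one of the 3-fluorophenyl member by +1.1 kcal/mol; that takes the difference from -3.2 kcal/mol to -2.8 kcal/mol: a change of 0.4 kcal/mol. From 160 reactions of this class 216 pairs were formed and counted: one reaction energy shifts by 1.1 kcal/mol and a pair's difference by 0.2 kcal/mol (median sizes); in eight pairs out of ten the difference changes by 0.3 kcal/mol at most; of 95 pairs with a lower member in the gas phase, that member is still the lower in the conductor-like model of toluene in 88, the other one in none, and the call is too close in 7; this pair is part of that count. For a pair of the class that was not counted, the difference in the gas phase is kept as the estimate in the conductor-like model of toluene, with 0.3 kcal/mol either way covering eight cases out of ten; the lower member stays the lower in 88 of 95 pairs that can be ranked; the 0.2 kcal/mol of a difference compares with 1.1 kcal/mol for a reaction energy on its own: at least double; the counts compare one setting with the other and give no verdict on the continuum model. For this pair the rule is off by 0.4 kcal/mol, a miss outside the 0.3 kcal/mol that covers eight pairs in ten; and the 3-fluorophenyl member keeps the lower reaction energy from the gas phase to the conductor-like model of toluene.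

How often such an estimate holds was counted on some computed cases of the class; for further cases it may hold less often.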